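How do I read this step from its drawing, and how far does its barrier depend on the kind of calculation?

Look at what sits on the reacting atoms in the reaction as drawn: `[CH:3]#[N+:4][NH-:9].CO[C:8](C)=[CH2:2]>>CO[C@@:8]1(C)[NH:9][N:4]=[CH:3][CH2:2]1`. The step drawn here, read from left to right, is a 1,3-dipolar cycloaddition of a nitrile imine to an alkene.

The three-atom partner, `[CH:3]#[N+:4][NH-:9]`, is a chain of C3, N4 and N9. C3 carries one hydrogen and a triple bond to N4. N4 carries the formal positive charge and no hydrogen. N9 carries the formal negative charge and one hydrogen, and a single bond joins it to N4. Beyond these two hydrogens, the chain bears no substituent at either end.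

The alkene, `CO[C:8](C)=[CH2:2]`, has its double bond between C2 and C8. C2 is a methylene end with two hydrogens and no other group. C8 bears a methoxy group, joined through its oxygen, and a methyl group, and it has no hydrogen.

The labels show which ends pair up. C3, the carbon end of the chain, meets the methylene end C2, and N9, the nitrogen end, meets C8, the carbon with the methoxy and methyl groups. Two bonds form, C3-C2 and N9-C8. C3-N4 drops from a triple to a double bond, and C2-C8 drops to a single bond.

The product, `CO[C@@:8]1(C)[NH:9][N:4]=[CH:3][CH2:2]1`, holds a new five-membered ring and carries no formal charges. C8 is now a stereocentre with four different groups: methoxy, methyl, N9 and C2.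

The geometries come from B3LYP-D3(BJ)/def2-SVP; the barriers, electronic energies in the gas phase, count from the separated molecules. 11.9 kcal/mol at B3LYP/def2-SVP, 6.2 kcal/mol at B3LYP-D3(BJ)/def2-SVP: this step's barrier moves by -5.7 kcal/mol between the two. That move has a median of -6.6 kcal/mol in its class (173 steps computed alike) and runs from -7.9 kcal/mol to -5.7 kcal/mol in eight of ten: this step lies at the upper edge of that span. Add the class's median to a barrier at B3LYP/def2-SVP: in eight of ten or more of these steps the sum lay within 1.3 kcal/mol of the barrier at B3LYP-D3(BJ)/def2-SVP; on a next step of the class allow for as much. This step's own sum, 5.3 kcal/mol, misses its barrier at B3LYP-D3(BJ)/def2-SVP by 0.9 kcal/mol: within the allowance.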